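`CC(=O)O[C:2]([CH:9]=[CH2:4])=[CH2:8].O=C[C:3](Cl)=[CH2:1]`

Before any figure is trusted, it has to be clear which atoms it belongs to. The bonds change in a ring of six atoms at the transition state: C4, C9, C2 and C8 of the diene `C=CC(=C)OC(C)=O`, and C3 and C1 of its partner `C=C(Cl)C=O`. Written with labels, the step is `CC(=O)O[C:2]([CH:9]=[CH2:4])=[CH2:8].O=C[C:3](Cl)=[CH2:1]>>CC(=O)O[C:2]1=[CH:9][CH2:4][C@@:3](Cl)(C=O)[CH2:1][CH2:8]1`. C4-C3 forms and C8-C1 forms. Within the diene, C9-C2 rises to a double bond, while C4-C9 drops to a single bond and C2-C8 drops to a single bond. In the partner, C3-C1 drops to a single bond. C2 carries the acetoxy group; C3 carries both the chlorine atom and the aldehyde group. The saddle point is exo, with the diene s-cis.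

So much can be read from the drawing. How high is the barrier? And is there one answer to that, or does the answer depend on how the energy of the same geometry is evaluated?

A height means nothing until its convention is fixed. In what follows, energies are given in electronic energy at ωB97M-V/def2-TZVP//B3LYP-D3(BJ)/def2-SVP in the gas phase, unless something else is named, and a barrier is counted from the separated molecules. Under that convention the calculation finds a 14.8 kcal/mol barrier in electronic energy above the separated molecules at ωB97M-V/def2-TZVP//B3LYP-D3(BJ)/def2-SVP in the gas phase.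

What do the other levels make of the same structures? Side by side, with the saddle point and the minima on both sides kept as optimised at B3LYP-D3(BJ)/def2-SVP, the barrier in electronic energy above the separated molecules in the gas phase comes to 6.6 kcal/mol at B3LYP-D3(BJ)/def2-SVP, 16.3 kcal/mol at B3LYP/6-31G(d), 10.6 kcal/mol at M06-2X/6-31G(d), 13.4 kcal/mol at M06-2X/def2-TZVP and 14.8 kcal/mol at ωB97M-V/def2-TZVP.

How does each stand against the level that supplied the geometry? Taking them in turn, in electronic energy in the gas phase, the change from B3LYP-D3(BJ)/def2-SVP to B3LYP/6-31G(d)//B3LYP-D3(BJ)/def2-SVP raises the barrier, counted from the separated molecules, by 9.7 kcal/mol. Next, in electronic energy in the gas phase, the change from B3LYP-D3(BJ)/def2-SVP to M06-2X/6-31G(d)//B3LYP-D3(BJ)/def2-SVP raises the barrier, counted from the separated molecules, by 4.0 kcal/mol. Finally, in electronic energy in the gas phase, the change from B3LYP-D3(BJ)/def2-SVP to M06-2X/def2-TZVP//B3LYP-D3(BJ)/def2-SVP raises the barrier, counted from the separated molecules, by 6.8 kcal/mol.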